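Take this reaction as drawn, `Fc1cccc([C@H:2]2[CH2:7][CH:3]=[N:5]2)c1>>Fc1cccc(/[CH:2]=[N:5]/[CH:3]=[CH2:7])c1`, and start with what sits on each atom of the ring on the left. C2 carries one hydrogen and the meta-fluorophenyl group, and it is the one stereocentre of the molecule. Beside it stands C7, a methylene carbon with two hydrogens and no other group. C3 carries one hydrogen and is joined by a double bond to N5. N5 carries no hydrogen and is bonded to C2. So you are looking at a four-membered ring of three carbons and one nitrogen, with the aryl group on a ring carbon that is bonded to the nitrogen.

Now look to the right. What has happened to the ring? It is gone, and you have an open chain. Read along it: C7, C3, N5, C2, with a double bond, a single bond and a double bond in turn, and the aryl group on the C2 end. C7 is now the methylene end of a vinyl group on nitrogen. No atom has joined and none has left, and neither side bears a formal charge.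

Which bonds have to change? C7-C2 breaks. C3-N5 drops to a single bond. C7-C3 rises to a double bond. N5-C2 rises to a double bond. What stays untouched? The fluorine, the phenyl ring and the bond from the phenyl ring to C2. On the right, C2 carries one hydrogen, the aryl group and a double bond to N5. It is no stereocentre there.

How high is the pass on the way from the ring to the open chain?

No structure was relaxed in a solvent: each number there rests on single points at the gas-phase geometries and is set against the gas phase; energies are electronic, at B3LYP-D3(BJ)/def2-SVP, the barrier counted from the minimum at the reactant end of the path; 0.5 kcal/mol or less counts as about the same. For this ring opening the calculation arrives at a barrier of 26.2 kcal/mol in the gas phase. For acetonitrile, the conductor-like model raises the barrier by 0.4 kcal/mol; SMD raises it by 1.4 kcal/mol: the first counts as about the same as in the gas phase. For toluene, the conductor-like model raises the barrier by 0.2 kcal/mol; SMD raises it by 1.0 kcal/mol: the first counts as about the same as in the gas phase. In the conductor-like model the barrier comes out about the same in acetonitrile and in toluene: 0.2 kcal/mol apart. The charges are IAO charges. The labelled atoms are the ring carbons C2, C3 and C7 and the ring nitrogen N5 as drawn, and the bonds that change at them are C7-C2, C7-C3, N5-C2 and C3-N5. The labelled atoms bear about as much charge, whatever its sign, at the transition state as at the reactant end of the path. Of every 100 steps computed alike whose labelled atoms bear about as much charge, signs aside, at the transition state, acetonitrile in the conductor-like model lowers the barrier in 48, leaves it about the same in 35 and raises it in 17: this step is one of the 35 with about the same barrier; in SMD acetonitrile raises this step's barrier.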